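`CN(C)C(=O)c1cc[n:9][c:2]([N:1]=[N+:5]=[N-:3])c1`

An azide group sits on C2, and C2 is bonded to the ring nitrogen N9 of a six-membered ring. A dimethylamide group sits on the ring carbon opposite N9. The step as drawn is `CN(C)C(=O)c1cc[n:9][c:2]([N:1]=[N+:5]=[N-:3])c1>>CN(C)C(=O)c1cc[n:9]2[c:2](c1)[n:1][n:5][n:3]2`. The step drawn here, read from left to right, is an azide-tetrazole ring closure. Read from the two sides, N9-N3 is a new bond, and nothing is drawn as breaking. The product carries a five-membered ring of four nitrogens and one carbon, fused to the six-membered ring.

What would a sceptic want to know before trusting any figure? First, what the closure should cost. The forecaster reasoned that the azide chain would have to rotate toward N9 and then bend. It thought both costs would belong in the barrier. The forecaster argued that the dimethylamide group would drain density from N9 and slow the closure. The forecaster expected the growing ring to pay back part of the cost of bending. Second, where the step should end. The forecaster expected the fused product to end below the azide. It reasoned that the same amide group would trim that gain.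

Any figure needs its terms fixed. Energies are given in electronic energy at ωB97M-V/def2-TZVP//B3LYP-D3(BJ)/def2-SVP in the gas phase, unless something else is named, and a barrier is counted from the reactant at its lowest located minimum. How high, then, is the saddle point? The azide faces a barrier of 20.0 kcal/mol in electronic energy above the reactant at its lowest located minimum at ωB97M-V/def2-TZVP//B3LYP-D3(BJ)/def2-SVP in the gas phase. The blind forecast of 23.0 kcal/mol for the barrier in electronic energy above the reactant at its lowest located minimum at ωB97M-V/def2-TZVP//B3LYP-D3(BJ)/def2-SVP in the gas phase was 3.0 kcal/mol too high.

Is that figure the whole answer? Vibrations come next. With zero-point motion included, the closure shows a barrier of 19.5 kcal/mol in electronic energy with zero-point energy above the reactant at its lowest located minimum at ωB97M-V/def2-TZVP//B3LYP-D3(BJ)/def2-SVP in the gas phase. The enthalpy of activation is the difference in enthalpy between saddle point and reactant: the electronic climb plus zero-point and thermal energy, with entropy left out. In enthalpy, the step has a barrier of 18.9 kcal/mol in enthalpy above the reactant at its lowest located minimum at ωB97M-V/def2-TZVP//B3LYP-D3(BJ)/def2-SVP in the gas phase. Free energy is the next question. The harmonic treatment yields a barrier of 20.4 kcal/mol in free energy (harmonic, 1 atm) above the reactant at its lowest located minimum at ωB97M-V/def2-TZVP//B3LYP-D3(BJ)/def2-SVP in the gas phase. Does the handling of the soft modes matter? Treating the low modes after Grimme leaves a barrier of 20.2 kcal/mol in free energy (low modes after Grimme, 1 atm) above the reactant at its lowest located minimum at ωB97M-V/def2-TZVP//B3LYP-D3(BJ)/def2-SVP in the gas phase. And the standard state? Changing it brings a barrier of 20.2 kcal/mol in free energy (low modes after Grimme, 1 M) above the reactant at its lowest located minimum at ωB97M-V/def2-TZVP//B3LYP-D3(BJ)/def2-SVP in the gas phase. In the harmonic treatment the same change gives a barrier of 20.4 kcal/mol in free energy (harmonic, 1 M) above the reactant at its lowest located minimum at ωB97M-V/def2-TZVP//B3LYP-D3(BJ)/def2-SVP in the gas phase.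

One question remains: where does the step lead? The two sides give a reaction energy in electronic energy between the separate, relaxed molecules of the two sides at ωB97M-V/def2-TZVP//B3LYP-D3(BJ)/def2-SVP in the gas phase that comes to -4.7 kcal/mol. The path ends with a reaction energy in electronic energy between the minima at the two ends of the path at ωB97M-V/def2-TZVP//B3LYP-D3(BJ)/def2-SVP in the gas phase that comes to -4.7 kcal/mol. Those minima also carry a reaction energy in electronic energy between the minima at the two ends of the path at B3LYP-D3(BJ)/def2-SVP in the gas phase that comes to 0.8 kcal/mol. For the balance of the two sides, the blind forecast of -3.0 kcal/mol for the reaction energy in electronic energy between the separate, relaxed molecules of the two sides at ωB97M-V/def2-TZVP//B3LYP-D3(BJ)/def2-SVP in the gas phase was 1.7 kcal/mol too high, which counts as a hit.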